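What could the forecaster see, and what stayed hidden from it? It had the drawn structures, the bonds that change, the level and the medium, and it had no number of the calculation. The drawing it looked at is `[CH:8]#[N+:5][CH2-:4].C[C:7]#[C:9]Cc1ccccc1>>C[C:7]1=[C:9](Cc2ccccc2)[CH2:4][N:5]=[CH:8]1`. The step drawn here, read from left to right, is a 1,3-dipolar cycloaddition of a nitrile ylide to an alkyne. Partner A is `[CH:8]#[N+:5][CH2-:4]`, which bears C4, N5 and C8, and partner B is `C[C:7]#[C:9]Cc1ccccc1`, which bears C7 and C9.

Some things can be read straight off that drawing. In partner A, N5 stands between C4, the methylene end, and C8, which carries one hydrogen. In partner B, C7 carries the methyl group and C9 the benzyl group. Two bonds form, C8-C7 and C4-C9. The product holds a five-membered ring with one carbon-nitrogen double bond and one carbon-carbon double bond.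

Everything beyond that is expectation. The forecaster pictured partner A as a bent, reactive dipole. It reasoned that C4 would carry the nucleophilic character and that C8 would be the electrophilic end, a premise that is probably mistaken, since the nucleophilic end of a bent nitrile ylide is usually the nitrile carbon, here C8. It thought that the filled frontier orbital of partner A would donate into the empty orbital of partner B. On the same probably mistaken premise, the forecaster expected the largest coefficient of that orbital to sit on C4 rather than on C8. C4-C9 should therefore be the shorter forming bond at the transition state, and C8-C7 should be the longer one. It assumed that the methyl and benzyl groups would do little to tell C7 from C9. On the height of the climb, the forecaster argued that the dipole would have to bend only slightly from a geometry already bent. It reasoned that an alkyne without an acceptor would raise the barrier somewhat, and that the benzyl group would add a further cost near C9. The forecaster inferred a figure for the barrier on these lines, and it inferred one length for each forming bond. The forecaster concluded that the step would run strongly downhill and that the saddle point would be early, with both forming bonds long.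

Each of those claims needs a number before it can be weighed. What has to be known first is the height of the climb, and that requires a stated convention. What follows is electronic energy at ωB97M-V/def2-TZVP on geometries from B3LYP-D3(BJ)/def2-SVP in the gas phase wherever nothing else is named, with each barrier counted from the separated molecules. One figure is a barrier in electronic energy above the separated molecules at B3LYP-D3(BJ)/def2-SVP in the gas phase that comes to 9.6 kcal/mol. The figure to weigh is a barrier in electronic energy above the separated molecules at ωB97M-V/def2-TZVP//B3LYP-D3(BJ)/def2-SVP in the gas phase that comes to 11.8 kcal/mol. The blind forecast of 10.0 kcal/mol for the barrier in electronic energy above the separated molecules at ωB97M-V/def2-TZVP//B3LYP-D3(BJ)/def2-SVP in the gas phase lies 1.8 kcal/mol under the calculated value and counts as a hit.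

What does it cost to bend each partner into the shape of the saddle point, and what comes back? The electronic distortion energy of partner A at B3LYP-D3(BJ)/def2-SVP in the gas phase, 10.8 kcal/mol, is larger than that of partner B, 9.1 kcal/mol. Against those two costs stands an electronic interaction energy of -10.4 kcal/mol between the two distorted partners at the transition state at B3LYP-D3(BJ)/def2-SVP in the gas phase. And what waits at the far end of the path? The balance of the whole step is a reaction energy in electronic energy between the separate, relaxed molecules of the two sides at ωB97M-V/def2-TZVP//B3LYP-D3(BJ)/def2-SVP in the gas phase that comes to -94.1 kcal/mol.

Is the saddle point a genuine one, and which atoms move in it? The optimised structure has a single imaginary frequency of 389i cm-1. Of the stretching of the two forming bonds in the imaginary mode, C8-C7 makes up 50%.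

Now the distances, one bond at a time. The saddle point shows C8-C7 measuring 2.46 Å at the transition state. The forecast of 2.50 Å for C8-C7 is 0.04 Å longer than the calculated value and counts as a hit. For the second forming bond, the same structure shows C4-C9 measuring 2.45 Å. The forecast of 2.20 Å for C4-C9 is 0.25 Å shorter than the calculated value. What are these distances to be held against? The finished ring has C8-C7 measuring 1.48 Å at the product end of the path and C4-C9 measuring 1.51 Å.

A distance is a poor gauge of bonding by itself, and a second measure has to be named. By bond order is meant the Wiberg bond order in the IAO basis, by charge the IAO charge, at B3LYP-D3(BJ)/def2-SVP. The new bonds carry a bond order of 0.21 for C8-C7 at the transition state and a bond order of 0.21 for C4-C9. Among the bonds already present, the two to watch stand at a bond order of 2.56 for C7-C9 and a bond order of 1.47 for N5-C4.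

How far along the way to the product is that? C8-C7 has covered 19% of the way to its product bond order, and C4-C9 has covered 21% of the way to its product bond order. Is there any pause on the way? Along the path C4-C9 and C8-C7 change together, and the path has a single stage. One figure remains for the position of the saddle point on the path. On average the two forming bonds stand at 20% of their change in bond order at the transition state. The blind forecast that the transition state would be early holds: the saddle point is early.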